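When I look at a step like this, I start with what is attached where, here in `O=[C:3]=[C:6](Cl)Cl.CC(=O)[C:1]#[C:7][Si](C)(C)C>>CC(=O)[C:1]1=[C:7]([Si](C)(C)C)[C:3](=O)[C:6]1(Cl)Cl`. On the ketene, C3 carries the oxygen and C6 carries two chlorines. On the alkyne, C1 carries an acetyl group and C7 carries a trimethylsilyl group. C6-C1 forms and C3-C7 forms, so the four carbons close into a four-membered ring. C6-C3 drops to a single bond, and C7-C1 is drawn triple on the left and double on the right. The acetyl group and the silyl group both stay in place on the new ring, as does the pair of chlorines.

The step drawn here, read from left to right, is a [2+2] cycloaddition of a ketene with an alkyne to a cyclobutenone.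

The saddle point and the minima on both sides were optimised at B3LYP-D3(BJ)/def2-SVP in gas phase. The other two levels here, B3LYP/def2-SVP and ωB97X-D/6-311+G(d,p), are single points on those same structures. A barrier in a paper always comes with a level attached, so I want to see this one at each. How high does the saddle point stand above the two separate molecules? How far apart are the levels on that number? And what does each level give for the whole step?

What follows is electronic energy at B3LYP-D3(BJ)/def2-SVP in the gas phase, with each barrier counted from the separated molecules, wherever nothing else is named. Start with the level that carries the same basis set: going from B3LYP-D3(BJ)/def2-SVP to B3LYP/def2-SVP//B3LYP-D3(BJ)/def2-SVP, in electronic energy in the gas phase, raises the barrier, counted from the separated molecules, by 10.6 kcal/mol. Now a different functional and a different basis set at once: going from B3LYP-D3(BJ)/def2-SVP to ωB97X-D/6-311+G(d,p)//B3LYP-D3(BJ)/def2-SVP, in electronic energy in the gas phase, raises the barrier, counted from the separated molecules, by 6.8 kcal/mol. And the heights themselves? With the saddle point and the minima on both sides kept as optimised at B3LYP-D3(BJ)/def2-SVP, the barrier in electronic energy above the separated molecules in the gas phase comes to 6.2 kcal/mol at B3LYP-D3(BJ)/def2-SVP, 16.8 kcal/mol at B3LYP/def2-SVP and 13.0 kcal/mol at ωB97X-D/6-311+G(d,p).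

Now the far end of the path, the cyclobutenone against the two starting molecules. The geometry's own level gives a reaction energy of -56.5 kcal/mol between the separate, relaxed molecules of the two sides, in electronic energy at B3LYP-D3(BJ)/def2-SVP in the gas phase. The first single point gives a reaction energy of -46.1 kcal/mol between the separate, relaxed molecules of the two sides, in electronic energy at B3LYP/def2-SVP//B3LYP-D3(BJ)/def2-SVP in the gas phase. The second single point gives a reaction energy of -55.2 kcal/mol between the separate, relaxed molecules of the two sides, in electronic energy at ωB97X-D/6-311+G(d,p)//B3LYP-D3(BJ)/def2-SVP in the gas phase.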